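The five-membered ring of `[cH:1]1[cH:2][cH:7]o[cH:6]1` holds one oxygen and four carbons. C7 and C6 are the two carbons bonded to that oxygen, and C2 and C1 lie between them. In `CO/[CH:3]=[CH:4]/[N+](=O)[O-]` the double bond C3-C4 carries a methoxy group on C3 and a nitro group on C4, the two groups standing trans across it. The product `CO[C@H:3]1[C@H:4]([N+](=O)[O-])[C@@H:6]2[CH:1]=[CH:2][C@H:7]1O2` shows what has to happen: C7-C3 forms and C6-C4 forms, so that the methoxy-bearing carbon ends up next to one bridgehead and the nitro-bearing carbon next to the other, with the ring oxygen as the bridge between C7 and C6. Within the former furan, C7-C2 drops to a single bond, C1-C6 drops to a single bond, and C2-C1 rises to a double bond. Between the two substituents, C3-C4 drops to a single bond. At the saddle point the reacting atoms form a ring of six atoms, and the approach is endo. The saddle point and the minima on both sides were optimised at B3LYP-D3(BJ)/def2-SVP in the gas phase; every other level is a single point on those geometries. How high is the barrier at the geometry's own level, and what does each further level give for the barrier and for the reaction energy? One convention comes before the energies: unless something else is named, an energy here is an electronic energy at B3LYP-D3(BJ)/def2-SVP in the gas phase, and a barrier is counted from the separated molecules. The optimisation level yields a barrier of 20.6 kcal/mol in electronic energy above the separated molecules at B3LYP-D3(BJ)/def2-SVP in the gas phase. For the product side the same calculation finds a reaction energy of -4.1 kcal/mol in electronic energy between the separate, relaxed molecules of the two sides at B3LYP-D3(BJ)/def2-SVP in the gas phase. The next single point gives a barrier of 19.5 kcal/mol in electronic energy above the separated molecules at M06-2X/6-31G(d)//B3LYP-D3(BJ)/def2-SVP in the gas phase. As for the shift, set against B3LYP-D3(BJ)/def2-SVP, M06-2X/6-31G(d)//B3LYP-D3(BJ)/def2-SVP lowers the barrier, counted from the separated molecules, by 1.1 kcal/mol, both in electronic energy in the gas phase. Its companion value is a reaction energy of -11.9 kcal/mol in electronic energy between the separate, relaxed molecules of the two sides at M06-2X/6-31G(d)//B3LYP-D3(BJ)/def2-SVP in the gas phase. The remaining single point returns a barrier of 20.5 kcal/mol in electronic energy above the separated molecules at PBE0-D3(BJ)/def2-TZVP//B3LYP-D3(BJ)/def2-SVP in the gas phase. Here, set against B3LYP-D3(BJ)/def2-SVP, PBE0-D3(BJ)/def2-TZVP//B3LYP-D3(BJ)/def2-SVP moves the barrier, counted from the separated molecules, by 0.1 kcal/mol, which counts as about the same, both in electronic energy in the gas phase. The energy balance of the step then comes out as a reaction energy of -8.9 kcal/mol in electronic energy between the separate, relaxed molecules of the two sides at PBE0-D3(BJ)/def2-TZVP//B3LYP-D3(BJ)/def2-SVP in the gas phase.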